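In `CS[C:1](=[S:8])[O:5][C@:7](C)(C(C)=O)[CH3:9]>>CS[C:1]([SH:8])=[O:5].CC(=O)[C:7](C)=[CH2:9]`, the bond to be made is H9-S8 and the bonds to be broken are H9-C9 and C7-O5. The step drawn here, read from left to right, is a Chugaev elimination. The reactant, `CS[C:1](=[S:8])[O:5][C:7](C)([CH3:9])C(C)=O`, is one neutral molecule that holds a xanthate ester and a ketone. C1 is the thiocarbonyl carbon: it carries a double bond to S8, a single bond to O5 and a methylthio group. O5 links C1 to C7, and C7 bears no hydrogen: its four neighbours are O5, C9, a second methyl group and an acetyl group. The ketone carbonyl of that acetyl group carries no label of the reaction. C9 is a methyl carbon with three hydrogens, H9 among them. In the drawn reactant, the chain from S8 to H9 runs through C1, O5, C7 and C9. At the saddle point the acetyl carbonyl is s-cis to the forming C7-C9 double bond, and the reacting atoms form a ring of six atoms: C1, S8, H9, C9, C7 and O5. Besides the three bonds named at the start, three more change their order in the same step. C9-C7 rises to a double bond, O5-C1 rises to a double bond, and C1-S8 drops to a single bond. One product is `CS[C:1](=[O:5])[SH:8]`, in which C1 now bears a carbonyl oxygen, O5, and a thiol sulfur, S8, with the former H9 on it, beside the methylthio group. The other is `[CH2:9]=[C:7](C)C(C)=O`, a ketone with a new double bond between C7 and C9, where C9 is a methylene end and C7 carries the methyl and acetyl groups. Both barriers are electronic energies in the gas phase, counted from the reactant at its lowest located minimum, on geometries from B3LYP-D3(BJ)/def2-SVP. This step's barrier is 29.7 kcal/mol at B3LYP-D3(BJ)/def2-SVP and 28.8 kcal/mol at B3LYP-D3(BJ)/def2-TZVP: it moves by -0.9 kcal/mol. The class's own record, 73 steps computed alike: a median move of -1.6 kcal/mol, eight of ten from -2.3 kcal/mol to -0.9 kcal/mol: this step lies at the upper edge of that span. In eight of ten or more of these steps the class's median, added to the barrier at B3LYP-D3(BJ)/def2-SVP, gave the barrier at B3LYP-D3(BJ)/def2-TZVP to within 0.7 kcal/mol: on a next step of the class computed alike allow for that much. For this step the sum is 28.1 kcal/mol and the barrier at B3LYP-D3(BJ)/def2-TZVP 28.8 kcal/mol: 0.7 kcal/mol apart, within the allowance; without the median added the miss is 0.9 kcal/mol; this step is itself among the 73 steps counted. With the geometries unchanged, a better level, ωB97M-V/def2-TZVP, gives this step a barrier of 37.7 kcal/mol.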